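The forecaster reasoned that in `C[CH2:3][N:6]([C:8](=[NH2+])[N:4]=[CH2:1])[CH2-:7]>>C[CH2:3][CH2:1]/[N:4]=[C:8](/N)[N:6]=[CH2:7]` an alkyl group would migrate from nitrogen to carbon. In the drawn reactant, C7 carries a formal negative charge and is bonded to N6. N6 also bears the ethyl group through C3 and is bonded to C8. C8 holds a positively charged amino nitrogen as well as N4, and N4 carries the methylene end C1. In the drawn product, C1-C3 forms and C3-N6 breaks. C7-N6 rises to a double bond, C1-N4 drops to a single bond and C8-N4 rises to a double bond. The product is neutral, and C1 and C3 belong to a propyl chain on N4.

The forecaster reasoned that the lone pair on C7 would push into the new double bond to N6. The electrons of C3-N6 would then have to leave with C3, which would attach to C1. The imine electrons should slide onto N4 and on towards C8, and they should quench the positive charge. The forecaster argued that an alkyl group would migrate reluctantly because a saturated carbon would offer no low-lying orbital to bridge two centres. C3 would have to be partly bonded to N6 and C1 at once, and its other substituents would have to flatten. That penalty should be offset by the loss of the opposite charges and by the push of the carbanion. The forecaster judged the framework favourable because it would hold N6 and C1 near each other. The forecaster expected a strongly exothermic step with a powerful anionic push to reach an early transition state. C3-N6 should be stretched only moderately at that point, and C1-C3 should still be long.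

For the energies of this step, the level is ωB97M-V/def2-TZVP//B3LYP-D3(BJ)/def2-SVP in the gas phase and the energies are given in electronic energy, unless something else is named; a barrier is counted from the minimum at the reactant end of the path. The calculation gives a barrier in electronic energy above the minimum at the reactant end of the path at ωB97M-V/def2-TZVP//B3LYP-D3(BJ)/def2-SVP in the gas phase that comes to 38.5 kcal/mol. The blind forecast of 23.0 kcal/mol for the barrier in electronic energy above the minimum at the reactant end of the path at ωB97M-V/def2-TZVP//B3LYP-D3(BJ)/def2-SVP in the gas phase was 15.5 kcal/mol too low. The step as a whole comes with a reaction energy in electronic energy between the minima at the two ends of the path at ωB97M-V/def2-TZVP//B3LYP-D3(BJ)/def2-SVP in the gas phase that comes to -50.7 kcal/mol.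

The optimised saddle point has a single imaginary frequency of 386i cm-1, and the path runs in one stage. The ethyl group is attached to N6 with a C3-N6 distance of 1.47 Å at the reactant end of the path. The optimised structure then has a C3-N6 distance of 2.15 Å at the transition state. The forecast of 1.98 Å for C3-N6 was 0.17 Å too short. In the propyl chain, the new bond comes to a C1-C3 distance of 1.53 Å at the product end of the path. Next comes a C1-C3 distance of 2.60 Å at the transition state. The forecast of 2.25 Å for C1-C3 was 0.35 Å too short.

By bond order is meant the Wiberg bond order in the IAO basis, by charge the IAO charge, at B3LYP-D3(BJ)/def2-SVP. The two bonds of the shift appear with C1-C3 with a bond order of 0.25 at the transition state and C3-N6 with a bond order of 0.38. The remaining three bonds appear with C7-N6 with a bond order of 1.59, C1-N4 with a bond order of 1.59 and C8-N4 with a bond order of 1.29. The migrating carbon has a charge of -0.12 e on C3 at the reactant end of the path and a charge of -0.25 e on C3 at the transition state. The nitrogen it leaves has a charge of 0.00 e on N6 at the reactant end of the path and a charge of -0.14 e on N6 at the transition state. The carbon it joins has a charge of -0.22 e on C1 at the reactant end of the path and a charge of -0.15 e on C1 at the transition state. C1-C3 makes up 49% of the stretching of the two forming and breaking bonds in the imaginary mode, and C3-N6 makes up 51% of the stretching of the two forming and breaking bonds in the imaginary mode. C1-C3 has made 24% of its change in bond order at the transition state, and C3-N6 has made 61% of its change in bond order. On average the two forming and breaking bonds stand at 42% of their change in bond order. Turning to the place of the saddle point on the path: the blind forecast that the transition state would be early does not hold: the saddle point is central.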